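The bonds to be made in `O=[C:9]=[CH:3]F.C1C[CH:1]=[CH:8]O1>>O=[C:9]1[C@H:3](F)[C@H:1]2CCO[C@@H:8]12` are C3-C1 and C9-C8; C3-C9 and C8-C1 each drop to a single bond. The step drawn here, read from left to right, is a [2+2] cycloaddition of a ketene with an alkene to a cyclobutanone. The ketene is fluoroketene: C9 is its central carbon, double-bonded to oxygen, and C3 is its terminal carbon, bearing fluorine and hydrogen. The alkene is a dihydrofuran, a five-membered ring of one oxygen and four carbons, whose double bond joins C8 and C1. C8 bears the ring oxygen and one hydrogen; C1 bears one hydrogen and a ring methylene. The product is a cyclobutanone fused to a five-membered ether ring along C1-C8: the new four-membered ring runs C9, C3, C1, C8, with C9 as its carbonyl carbon and C3, C1 and C8 drawn as defined stereocentres. Gas phase, electronic energies, barriers from the separated molecules; the geometries come from B3LYP-D3(BJ)/def2-SVP. 15.6 kcal/mol at M06-2X/def2-TZVP, 15.8 kcal/mol at ωB97M-V/def2-TZVP: this step's barrier moves by +0.2 kcal/mol between the two. Over 76 steps of the class, computed alike, that change has a median of 0.0 kcal/mol; its middle eight tenths run from -0.5 kcal/mol to +0.5 kcal/mol: this step lies inside that span. A small median move, 0.0 kcal/mol: the allowance is what to mind; what carries over to a next step computed alike is the barrier at M06-2X/def2-TZVP plus the class's median, with an allowance of 0.5 kcal/mol, as an estimate of the barrier at ωB97M-V/def2-TZVP: eight of ten or more of the counted steps lay inside. Left as it stands, this step's 15.6 kcal/mol at M06-2X/def2-TZVP lies 0.2 kcal/mol from its barrier at ωB97M-V/def2-TZVP; the class's median added gives a sum of 15.6 kcal/mol, 0.2 kcal/mol away: within the allowance. This step belongs to the 76 steps counted.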